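The forecaster thought at first sight that neither molecule would be strongly activated.

The step on the page is `C=C[C:2]#[N+:6][O-:8].COC[C:7]#[CH:9]>>C=C[c:2]1[n:6][o:8][c:7](COC)[cH:9]1`. The step drawn here, read from left to right, is a 1,3-dipolar cycloaddition of a nitrile oxide to an alkyne. Here partner A is `C=C[C:2]#[N+:6][O-:8]`, which bears C2, N6 and O8, and partner B is `[CH:9]#[C:7]COC`, which bears C7 and C9. Partner A carries a vinyl group on C2. That carbon is triple-bonded to N6, which bears the formal positive charge, and O8 bears the formal negative charge. Partner B is a terminal alkyne: C7 and C9 share a triple bond, C7 carries the methoxymethyl group and C9 carries a hydrogen. Two bonds form, C2-C9 and O8-C7, and a ring of five atoms closes, made of C2, N6, O8, C7 and C9.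

How high should the barrier be? The forecaster assumed that the methoxymethyl group would act as an essentially neutral substituent. It reasoned that the vinyl group would stabilise the dipole slightly through conjugation. It expected this conjugation to be disturbed once C2 pyramidalized (a mistaken premise, as this linear carbon bends and becomes trigonal planar instead), and on that premise the disturbance should add somewhat to the climb.

Where should the two new bonds stand at the transition state? The forecaster argued that the terminal carbon C9 would have the larger orbital coefficient. It thought that C9 would meet the electrophilic carbon C2 readily, and C2-C9 should be the shorter bond. O8-C7 was thought to lag because it would form at the more substituted alkyne carbon.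

And where on the path should the transition state lie? The forecaster reasoned that forming the new ring would be strongly exothermic. It concluded that the transition state would be early, with both new bonds still long and the alkyne only mildly bent.

Now the optimised structure. At the carbon end it has a C2-C9 distance of 2.20 Å at the transition state. The forecast of 2.20 Å for C2-C9 proved exactly right, which counts as a hit. The oxygen end of the new ring comes out with an O8-C7 distance of 2.41 Å; the forecast of 2.35 Å for O8-C7 proved 0.06 Å too short, which counts as a hit. For scale, the path ends with a C2-C9 distance of 1.43 Å at the product end of the path and an O8-C7 distance of 1.34 Å.

By bond order is meant the Wiberg bond order in the IAO basis, by charge the IAO charge, at B3LYP-D3(BJ)/def2-SVP. How far have the new bonds come on that scale? The transition state has C2-C9 with a bond order of 0.27 at the transition state and O8-C7 with a bond order of 0.17. Inside the partners, the calculation has N6-O8 with a bond order of 1.43, C2-N6 with a bond order of 2.07 and C9-C7 with a bond order of 2.62. Expressed as progress, C2-C9 has made 22% of its change in bond order, and O8-C7 has made 15% of its change in bond order. The two forming bonds have made 18% of their change in bond order on average. The blind forecast that the transition state would be early holds: this is an early transition state.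

What remains is the energy of the step. Unless something else is named, an energy here is an electronic energy at ωB97M-V/def2-TZVP on geometries from B3LYP-D3(BJ)/def2-SVP in the gas phase and a barrier is counted from the separated molecules. The path runs in one stage. Across the whole step the calculation has a reaction energy of -86.2 kcal/mol at ωB97M-V/def2-TZVP//B3LYP-D3(BJ)/def2-SVP in the gas phase, in electronic energy, between the separate, relaxed molecules of the two sides. For the partners at the saddle point, the electronic distortion energy of partner A at B3LYP-D3(BJ)/def2-SVP in the gas phase, 16.6 kcal/mol, is larger than that of partner B, 5.0 kcal/mol. Between them stands an electronic interaction energy of -12.1 kcal/mol between the two distorted partners at the transition state at B3LYP-D3(BJ)/def2-SVP in the gas phase. The geometry method by itself yields a barrier of 9.4 kcal/mol at B3LYP-D3(BJ)/def2-SVP in the gas phase, in electronic energy, above the separated molecules. Next comes a barrier of 13.8 kcal/mol at ωB97M-V/def2-TZVP//B3LYP-D3(BJ)/def2-SVP in the gas phase, in electronic energy, above the separated molecules. The blind forecast of 14.0 kcal/mol for the barrier in electronic energy above the separated molecules at ωB97M-V/def2-TZVP//B3LYP-D3(BJ)/def2-SVP in the gas phase proved 0.2 kcal/mol too high, which counts as a hit.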